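Which bonds have to form and which have to break in `FC(F)(F)OC[C:1](COC(F)(F)F)=[O+:5][O-:4].[OH2:3]>>FC(F)(F)OC[C:1](COC(F)(F)F)([O:5][OH:4])[OH:3]`?

C1-O3 forms, O4-H3 forms, and O3-H3 breaks. The step drawn here, read from left to right, is an addition of the O-H bond of a single water or alcohol molecule across a carbonyl oxide, computed in the gas phase.

Take the left side one molecule at a time. The carbonyl oxide is `[O-:4][O+:5]=[C:1](COC(F)(F)F)COC(F)(F)F`. Its C1 is doubly bonded to O5, which carries a formal positive charge, and O5 is singly bonded to the end atom O4, which carries a formal negative charge. C1 also bears two identical side chains, each a methylene group whose oxygen holds a trifluoromethyl group, and these give the molecule six fluorine atoms. The partner is `[OH2:3]`, a single water molecule, with O3 as its oxygen and H3 as one of its two hydrogens.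

The right side is one neutral molecule, `[OH:4][O:5][C:1]([OH:3])(COC(F)(F)F)COC(F)(F)F`. Water has been divided across the two ends of the carbonyl oxide. O3 stands on C1 as a hydroxy group, and the former H3 stands on O4, the atom that carried the negative charge. C1-O5 drops to a single bond, and the formal charges on O5 and O4 are gone. The atoms O5, O4 and H3 make up a hydroperoxy group on C1, which puts the hydroxy group and the hydroperoxy group on the same carbon. C1 was joined to three atoms on the left and is joined to four by single bonds on the right.

Geometries, harmonic frequencies and energies are all computed at B3LYP-D3(BJ)/def2-SVP in the gas phase; the class is one in which two molecules become one; each reaction energy is the difference between the separate, relaxed molecules of the two sides: what the product side has, less what the reactant side has. For this step the calculation gives a reaction energy of -50.3 kcal/mol in electronic energy and of -45.6 kcal/mol with zero-point energy: its correction is +4.7 kcal/mol. Every vibration keeps some energy even at absolute zero, its zero-point energy; one molecule made from two has more vibrations than the two had together. Across all classes, over 22,029 computed steps in which two molecules become one (none larger than 28 non-hydrogen atoms), around a median of +4.5 kcal/mol, four in five of the corrections lie from +3.4 kcal/mol to +5.6 kcal/mol; for a similar step of a class not counted here: add 4.5 kcal/mol to its electronic reaction energy; margin 1.1 kcal/mol. That count is mostly of cycloadditions, though, and a whole class of any kind can lie outside its margin. Within the class, over 95 counted steps, the correction has its median at +3.7 kcal/mol; +2.9 kcal/mol to +4.9 kcal/mol holds four of five; the step told here stands inside that range. With the class known, add 3.7 kcal/mol to a further step's electronic reaction energy to get the one with zero-point energy, with a margin of 1.2 kcal/mol (how far that range reaches from its median); what the margin covers is the correction's spread, not the error of a reaction energy. On this step, by the count of molecules alone, -50.3 kcal/mol plus 4.5 kcal/mol gives -45.8 kcal/mol, 0.2 kcal/mol from the computed -45.6 kcal/mol: inside the count's margin of 1.1 kcal/mol. Worked with the class's median, -50.3 kcal/mol plus 3.7 kcal/mol comes to -46.6 kcal/mol, 1.0 kcal/mol from the computed -45.6 kcal/mol, inside the class's margin of 1.2 kcal/mol; of the two the rule by the count of molecules lands nearer.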